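`C[C@@:7]1(Br)[CH:6]=[CH:4][S:9]1`

We start at the board with what sits where. C7 carries a methyl group and a bromine atom, and it is bonded to S9 and to C6. Its neighbour C6 carries one hydrogen and is joined by a double bond to C4, which carries one hydrogen as well and is bonded to S9. Sulfur therefore stands between a saturated carbon with two substituents and a carbon of the double bond. Let us write the whole change out: `C[C@@:7]1(Br)[CH:6]=[CH:4][S:9]1>>C/[C:7](Br)=[CH:6]\[CH:4]=[S:9]`. As drawn, from left to right, this step is a four-electron ring opening of a 2H-thiete. The ring on the left has four members. On the right we find an open chain, with no ring left. Now we read across the arrow, bond by bond. S9-C7 breaks. S9-C4 rises to a double bond, C6-C7 rises to a double bond, and C4-C6 drops to a single bond. The methyl group and the bromine atom stay on C7, and S9 stands at the end of the chain, doubly bonded to C4.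

What should we write next to this while we have no numbers yet? One would expect the stretching of the sulfur-carbon bond and the shift of the double bonds to go on in one motion, with no intermediate. The path should therefore run in a single stage. For the height of the barrier, the forecaster reasoned that opposing effects would be at work. It reasoned that the carbon-sulfur bond would be weaker than a carbon-carbon bond, so the opening should come easier than in the all-carbon ring. It thought that the methyl group and the bromine atom on C7 would ease the cleavage too. Against this, the forecaster argued that the new carbon-sulfur double bond would be a weak pi bond. That should hold the barrier up. The forecaster judged that these effects would fix the barrier at a definite height. It expected the transition state to lie midway along the stretch of the sulfur-carbon bond.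

We pick up the pen again and walk the path from the reactant end toward the product end. Our convention goes on the board at this point: energies are given in electronic energy at B3LYP-D3(BJ)/def2-SVP in the gas phase, unless something else is named, and a barrier is counted from the minimum at the reactant end of the path. By bond order is meant the Wiberg bond order in the IAO basis. Let us stop at a point on the climb. The thing to look at in the molecule there is S9-C7, the bond that breaks, with its length and its bond order. In the calculation, 27% into the stretch of the path in which the bonds change, the electronic energy at B3LYP-D3(BJ)/def2-SVP in the gas phase stands at 13.6 kcal/mol above the minimum at the reactant end of the path; S9-C7 is 2.20 Å long (bond order 0.82).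

Where on this stretch does the top of the climb lie? The transition state comes at 69% of the stretch of the path in which the bonds change. And how far has the breaking bond come along the same stretch? S9-C7 is half changed at 65% of that stretch. The blind forecast that the transition state would be central holds: judged by how far the bond changes have come, the transition state is central.

How high is that top? The climb comes out as a barrier of 20.2 kcal/mol in electronic energy above the minimum at the reactant end of the path at B3LYP-D3(BJ)/def2-SVP in the gas phase. Next to it we write a barrier of 27.9 kcal/mol in electronic energy above the minimum at the reactant end of the path at ωB97M-V/def2-TZVP//B3LYP-D3(BJ)/def2-SVP in the gas phase. The blind forecast of 26.0 kcal/mol for the barrier in electronic energy above the minimum at the reactant end of the path at B3LYP-D3(BJ)/def2-SVP in the gas phase came out 5.8 kcal/mol too high. On the shape of the path, the blind forecast that the path would run in one stage holds: the path has a single stage.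

Now we move beyond the saddle point and look at S9-C7 once more, with its length and its bond order. In the computed path, 98% into the stretch of the path in which the bonds change, the electronic energy at B3LYP-D3(BJ)/def2-SVP in the gas phase stands at 15.5 kcal/mol above the minimum at the reactant end of the path; S9-C7 is 2.77 Å long (bond order 0.19). Note that at 98% of that stretch the path is not yet at its end: the energy there lies 25.1 kcal/mol above the minimum at the product end of the path. The calculation gives a reaction energy of -9.6 kcal/mol in electronic energy between the minima at the two ends of the path at B3LYP-D3(BJ)/def2-SVP in the gas phase. With the geometries unchanged, a better level, ωB97M-V/def2-TZVP, gives this step a reaction energy of -2.4 kcal/mol.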